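Exam question: trace the step `C[CH:8]=[N+:4]=[N-:5].C/[CH:1]=[CH:2]/[N+](=O)[O-]>>C[C@@H:8]1[N:4]=[N:5][C@@H:2]([N+](=O)[O-])[C@@H:1]1C` along its path from the reactant end to the product end, bond by bond.

At the transition state the reacting atoms form a ring of five atoms: C8, N4, N5, C2 and C1. The step drawn here, read from left to right, is a 1,3-dipolar cycloaddition of a diazo compound to an alkene. In the diazo compound `C[CH:8]=[N+:4]=[N-:5]`, C8 carries a methyl group and a hydrogen and is double-bonded to N4, which bears the formal positive charge; N4 is double-bonded in turn to the terminal N5, which bears the formal negative charge. In the alkene `C/[CH:1]=[CH:2]/[N+](=O)[O-]`, the double bond joins C1 and C2; C1 carries a methyl group and C2 carries the nitro group. Two bonds form: C8-C1 joins the two carbon ends, and N5-C2 closes the ring on the other side. On the way to the product `C[C@@H:1]1[C@H:8](C)[N:4]=[N:5][C@H:2]1[N+](=O)[O-]`, C8-N4 drops to a single bond and C1-C2 drops to a single bond. In that product N4 and N5 stand joined by a double bond, and neither carries a formal charge. C8 and C1 keep their methyl groups and C2 keeps the nitro group.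

The drawing leaves open how the path runs between these two ends, and the calculation has to speak to that. The bonds to follow are C8-C1 and N5-C2. By bond order is meant the Wiberg bond order in the IAO basis. Here the level is B3LYP-D3(BJ)/def2-SVP in the gas phase, energies are told in electronic energy and a barrier is measured from the complex of the two partners, save where something else is named.

Look at the pairs C8 with C1 and N5 with C2. 24% of the way along the stretch of the path in which the bonds change, the electronic energy at B3LYP-D3(BJ)/def2-SVP in the gas phase lies 9.6 kcal/mol above the complex of the two partners; C8-C1 measures 2.31 Å (bond order 0.24), N5-C2 measures 2.55 Å (0.12).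

Where does the transition state lie? The transition state lies at 35% of the stretch of the path in which the bonds change. How high does it stand? Its height comes out as a barrier of 11.1 kcal/mol at B3LYP-D3(BJ)/def2-SVP in the gas phase, in electronic energy, above the complex of the two partners. Beside that stands a barrier of 12.7 kcal/mol at ωB97M-V/def2-TZVP//B3LYP-D3(BJ)/def2-SVP in the gas phase, in electronic energy, above the complex of the two partners.

How far have the two forming bonds come there? At the transition state the two forming bonds stand, on average, at 30% of their change in bond order; under 40% counts as early and over 60% as late, so it is early; the per cent of the stretch measures something else, the place on the way.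

Do C8-C1 and N5-C2 change together or one after the other? Along the path C8-C1 changes before N5-C2. Where on the stretch does each of the two reach the middle of its change? C8-C1 has made half of its change by 41% of the stretch of the path in which the bonds change, and N5-C2 has made half of its change by 62% of that stretch. Along the path the bonds change in one stage.

C8 with C1 and N5 with C2 are the pairs to look at once more. 97% of the way along the stretch of the path in which the bonds change, the electronic energy at B3LYP-D3(BJ)/def2-SVP in the gas phase lies 20.6 kcal/mol below the complex of the two partners; C8-C1 measures 1.57 Å (bond order 0.95), N5-C2 measures 1.67 Å (0.84). The path goes on beyond the point at 97% of that stretch: the energy there is still 4.3 kcal/mol above the minimum at the product end of the path. The step has a reaction energy of -24.9 kcal/mol at B3LYP-D3(BJ)/def2-SVP in the gas phase, in electronic energy, between the minima at the two ends of the path. With the geometries unchanged, a better level, ωB97M-V/def2-TZVP, gives this step a reaction energy of -33.3 kcal/mol.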